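`N[C:6]1([OH:5])OO[C:1](=O)[O:4]1`

Of C1-O5, C1-O4 and C6-O5, which bonds have to be made and which have to be broken? You can read it off the reaction: `N[C:6]1([OH:5])OO[C:1](=O)[O:4]1>>N[C:6](OO[C:1](=O)[OH:5])=[O:4]`. Sorted by what happens to the bonds, this step stands with steps that start from one molecule, from two public data sets, recomputed at one level, in which likewise a carbon-oxygen bond forms, two carbon-oxygen bonds break and a carbon-oxygen single bond becomes a double bond. Membership goes by the changing bonds and by which of them share an atom, not by what else the molecule bears; the largest member has 10 non-hydrogen atoms.

Start on the left. What is the reactant? It is a ring of five atoms: C6, O4, C1 and the two oxygens of a peroxide link that joins C1 back to C6. O4 bridges C1 and C6. C6 also carries an amino group and the hydroxyl oxygen O5, which gives it four single bonds to its neighbours, three of them to oxygen. C1 carries a carbonyl oxygen outside the ring, and its two single bonds go to O4 and to the peroxide link.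

What changes, then? C1-O5 forms, a new bond from the hydroxyl oxygen to the carbonyl carbon. C1-O4 breaks, which opens the ring. C6-O5 breaks as well, and C6-O4 rises to a double bond. At the saddle point, C1, O4, C6 and O5 are the reacting atoms, and they form a ring of four atoms.

What do you have on the right? You have an open chain: C1 now bears the hydroxyl group of O5 beside its carbonyl oxygen, and C6 bears O4 as a carbonyl oxygen beside its amino group.

In this class one molecule passes through the saddle point; its barriers here are measured from the minimum at the reactant end of the path, at B3LYP-D3(BJ)/def2-SVP, on that level's own geometries and harmonic frequencies, the gas ideal at 1 atm, 298.15 K. The Gibbs free energy of activation is the electronic barrier plus the changes in zero-point energy and thermal enthalpy, plus the entropy term, which is minus the temperature times the change in entropy. This step's barrier is 50.8 kcal/mol in electronic energy and 50.6 kcal/mol in free energy: a correction of -0.2 kcal/mol. 110 of this class's steps give a median correction of -2.1 kcal/mol; their middle four fifths span -3.4 kcal/mol to -0.9 kcal/mol; the step told here lies over that range. To estimate a further step of this class, take 2.1 kcal/mol off its electronic barrier and expect to be within 1.3 kcal/mol, as for at least four in five counted steps. Applied here the rule yields 48.7 kcal/mol, the calculation 50.6 kcal/mol; that leaves 1.9 kcal/mol, which is outside the margin.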